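`O=S(=O)(c1ccccc1)[CH:9]=[N+:5]=[N-:1].C/[CH:8]=[CH:3]\C=O`

Which bonds have to be made and which broken, at C9, N1, C8 and C3, in `O=S(=O)(c1ccccc1)[CH:9]=[N+:5]=[N-:1].C/[CH:8]=[CH:3]\C=O>>C[C@@H:8]1[C@H:9](S(=O)(=O)c2ccccc2)[N:5]=[N:1][C@@H:3]1C=O`?

The step drawn here, read from left to right, is a 1,3-dipolar cycloaddition of a diazo compound to an alkene.

What are the two molecules on the left? One is a diazo compound. Its carbon, C9, carries one hydrogen and a phenylsulfonyl group, whose sulfur holds two oxygens and a phenyl ring. C9 is doubly bonded to N5, and N5 is doubly bonded to the terminal nitrogen N1. As drawn, N5 bears a formal positive charge and N1 a formal negative one. The other molecule is an aldehyde with a carbon-carbon double bond. C8 carries a methyl group and one hydrogen, C3 carries one hydrogen and the aldehyde group, and these two groups stand on the same side of the C8-C3 double bond.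

What stands on the right? There is one molecule, a five-membered ring with no formal charge on any atom. Going round it, C8 is bonded to C9, C9 to N5, N5 to N1, N1 to C3, and C3 to C8. The two ring nitrogens are neighbours, joined by a double bond. C8, C9 and C3 are stereocentres, each drawn with a defined configuration.

Which bonds are new? C9-C8 forms, and N1-C3 forms. The sulfonyl-bearing carbon is joined to the methyl-bearing carbon, and the terminal nitrogen is joined to the aldehyde-bearing carbon.

Which bonds are gone? No drawn bond breaks. C9-N5 drops to a single bond, and C8-C3 drops to a single bond.

Electronic energies in the gas phase are used throughout; a reaction energy is the difference between the separate, relaxed molecules of the two sides; the geometries come from B3LYP-D3(BJ)/def2-SVP and stay the same at both levels.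

At M06-2X/def2-TZVP this step's reaction energy is -31.5 kcal/mol; at ωB97M-V/def2-TZVP it is -34.7 kcal/mol, a shift of -3.2 kcal/mol.

Among the 719 steps counted for this class, the same change of level shifts the reaction energy by -4.3 kcal/mol in the median, by -4.9 kcal/mol to -3.6 kcal/mol in eight of ten; among those counted, this step lies over that span.

With a further step of this class in hand, the class's rule gives that step's reaction energy at ωB97M-V/def2-TZVP as the one at M06-2X/def2-TZVP less 4.3 kcal/mol, allowing 0.7 kcal/mol, that span's farthest reach from its median; what the margin covers is the shift's spread among the counted steps, not the error of either level.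

Worked on this step, -31.5 kcal/mol less 4.3 kcal/mol makes -35.8 kcal/mol; at ωB97M-V/def2-TZVP the calculation gives -34.7 kcal/mol, a gap of 1.1 kcal/mol, outside the margin.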